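The forecaster saw the structures and the bonds that change, and it saw no number of the calculation. The step as drawn is `CS(=O)(=O)[C:7]([CH:8]=[CH2:5])=[CH2:1].c1coc(C[CH:2]=[O:3])c1>>CS(=O)(=O)[C:7]1=[CH:8][CH2:5][C@H:2](Cc2ccco2)[O:3][CH2:1]1`. The step drawn here, read from left to right, is a hetero-Diels-Alder reaction of a diene with a heterodienophile. In this step, partner A is `[CH2:5]=[CH:8][C:7](=[CH2:1])S(C)(=O)=O`, which bears C1, C5, C7 and C8, and partner B is `[O:3]=[CH:2]Cc1ccco1`, which bears C2 and O3. The methylsulfonyl group stands on C7, and C2 carries the methylene group that links it to the furan ring. C5-C2 and C1-O3 are the two bonds that form, and they close a six-membered ring of C1, C7, C8, C5, C2 and O3. C8-C7 rises to a double bond, while C5-C8, C7-C1 and C2-O3 each drop to a single bond.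

The forecaster reasoned that the methylsulfonyl group on C7 would polarize partner A and leave C1 as its most electrophilic carbon. It expected O3 to be the nucleophilic end of the carbonyl and C2 to be the electrophilic end. The forecaster judged O3 reaching toward C1 to be the matched pairing. C1-O3 should therefore be the shorter forming bond at the transition state, and C5-C2 should still be long. The forecaster thought that the transition state would be central, between early and late. The sulfonyl group should lower the barrier, but an unactivated aldehyde carbonyl with no Lewis acid present should keep part of it.

The calculation locates a saddle point with a single imaginary frequency of 519i cm-1. For the carbon-carbon bond, the path ends at C5-C2 measuring 1.54 Å at the product end of the path, and the transition state has C5-C2 measuring 2.12 Å at the transition state. The forecast of 2.65 Å for C5-C2 was 0.53 Å too long. For the carbon-oxygen bond, the path ends at C1-O3 measuring 1.41 Å at the product end of the path, and the transition state has C1-O3 measuring 1.92 Å at the transition state. The forecast of 1.95 Å for C1-O3 was 0.03 Å too long, which counts as a hit.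

On the electronic structure, charges are IAO charges and bond orders are Wiberg bond orders in the IAO basis. How far have the two new bonds come? The optimised structure has a C5-C2 bond order of 0.41 at the transition state and a C1-O3 bond order of 0.44. Within the old framework it shows a C8-C7 bond order of 1.37, a C5-C8 bond order of 1.44 and a C7-C1 bond order of 1.40. The carbonyl stands at a C2-O3 bond order of 1.44. In terms of progress, C5-C2 stands at 42% of its change in bond order, and C1-O3 stands at 44% of its change in bond order. The forming pair has a synchronicity of 0.97 at the transition state. The two forming bonds have made 43% of their change in bond order on average at the transition state. The blind forecast that the transition state would be central holds: the transition state is central.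

Between the two molecules, partner A has given up 0.08 e of charge at the transition state, and partner B has taken up 0.08 e of charge at the transition state. For the frontier orbitals, the gap from the HOMO of partner A to the LUMO of partner B at B3LYP-D3(BJ)/def2-SVP, 6.4 eV, is larger than the gap from the HOMO of partner B to the LUMO of partner A at B3LYP-D3(BJ)/def2-SVP, 4.6 eV.

The energies come next. For all of them, unless the sentence names something else, read every energy as electronic energy with zero-point energy at B3LYP-D3(BJ)/def2-SVP in the gas phase and every barrier as measured from the separated molecules. Across the whole step the calculation has a -26.1 kcal/mol reaction energy at B3LYP-D3(BJ)/def2-SVP in the gas phase, in electronic energy with zero-point energy, between the separate, relaxed molecules of the two sides. How high is the climb to the transition state? One evaluation on the same structures gives a 17.0 kcal/mol barrier at M06-2X/6-31G(d)//B3LYP-D3(BJ)/def2-SVP in the gas phase, in electronic energy with zero-point energy, above the separated molecules. Another evaluation gives a 17.5 kcal/mol barrier at ωB97X-D/def2-SVP//B3LYP-D3(BJ)/def2-SVP in the gas phase, in electronic energy with zero-point energy, above the separated molecules. A continuum medium enters as well: at B3LYP-D3(BJ)/def2-SVP, in electronic energy, the SMD (solvation model based on density) continuum model of toluene in place of the gas phase raises the barrier, counted from the separated molecules, by 1.5 kcal/mol. In the second continuum case, at B3LYP-D3(BJ)/def2-SVP, in electronic energy, the SMD (solvation model based on density) continuum model of acetonitrile in place of the gas phase raises the barrier, counted from the separated molecules, by 2.4 kcal/mol. The reference value for the step is a 13.7 kcal/mol barrier at B3LYP-D3(BJ)/def2-SVP in the gas phase, in electronic energy with zero-point energy, above the separated molecules. The blind forecast of 22.0 kcal/mol for the barrier in electronic energy with zero-point energy above the separated molecules at B3LYP-D3(BJ)/def2-SVP in the gas phase was 8.3 kcal/mol too high.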